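Look at what you are given: `Br[C:9]([CH:4]=[CH2:8])=[CH2:6].Clc1ccc(C[CH:3]=[O:5])cc1>>Clc1ccc(C[C@@H:3]2[CH2:8][CH:4]=[C:9](Br)[CH2:6][O:5]2)cc1`. What sits on the reacting atoms? In `[CH2:8]=[CH:4][C:9](=[CH2:6])Br`, C9 carries the bromine, and its neighbour C6 is a methylene end. At the far end of the chain, C8 is the other methylene end, joined to C4, which carries a hydrogen. In `[O:5]=[CH:3]Cc1ccc(Cl)cc1`, C3 is the aldehyde carbon, double-bonded to O5, and its neighbour is a methylene group bearing a para-chlorophenyl ring.

What has to happen? C8-C3 forms and C6-O5 forms, so two bonds form and a ring of six atoms closes, with O5 as a ring member. C3-O5 drops to a single bond, and so do C8-C4 and C9-C6, while C4-C9 rises to a double bond. The bromine stays on C9 in `Clc1ccc(C[C@@H]2CC=C(Br)CO2)cc1`.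

The step drawn here, read from left to right, is a hetero-Diels-Alder reaction of a diene with a heterodienophile.

The saddle point and the minima on both sides were optimised at B3LYP-D3(BJ)/def2-SVP, in the gas phase. Every other level here is a single point on those optimised structures. Two questions are open, then. How high is the barrier at the level of the geometry? And how far does the number differ from one level to another?

For the energies, unless the sentence names something else, read every energy as electronic energy at B3LYP-D3(BJ)/def2-SVP in the gas phase and every barrier as measured from the separated molecules. For this step you have a 17.4 kcal/mol barrier in electronic energy above the separated molecules at B3LYP-D3(BJ)/def2-SVP in the gas phase. The way from the two reactants to the product comes with a reaction energy of -29.7 kcal/mol in electronic energy between the separate, relaxed molecules of the two sides at B3LYP-D3(BJ)/def2-SVP in the gas phase.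

Now take another basis set, at B3LYP-D3(BJ)/def2-TZVP. What is the barrier? The calculation has a 21.8 kcal/mol barrier in electronic energy above the separated molecules at B3LYP-D3(BJ)/def2-TZVP//B3LYP-D3(BJ)/def2-SVP in the gas phase. The reaction, for its part, shows a reaction energy of -22.9 kcal/mol in electronic energy between the separate, relaxed molecules of the two sides at B3LYP-D3(BJ)/def2-TZVP//B3LYP-D3(BJ)/def2-SVP in the gas phase. As for the shift, going from B3LYP-D3(BJ)/def2-SVP to B3LYP-D3(BJ)/def2-TZVP//B3LYP-D3(BJ)/def2-SVP, in electronic energy in the gas phase, raises the barrier, counted from the separated molecules, by 4.4 kcal/mol.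

Return to the original basis set and take another functional, at PBE0-D3(BJ)/def2-SVP. Here the step has a 16.2 kcal/mol barrier in electronic energy above the separated molecules at PBE0-D3(BJ)/def2-SVP//B3LYP-D3(BJ)/def2-SVP in the gas phase. For the two sides you find a reaction energy of -38.2 kcal/mol in electronic energy between the separate, relaxed molecules of the two sides at PBE0-D3(BJ)/def2-SVP//B3LYP-D3(BJ)/def2-SVP in the gas phase. Going from B3LYP-D3(BJ)/def2-SVP to PBE0-D3(BJ)/def2-SVP//B3LYP-D3(BJ)/def2-SVP, in electronic energy in the gas phase, lowers the barrier, counted from the separated molecules, by 1.2 kcal/mol.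

One level remains, ωB97M-V/def2-TZVP. What does it give? The step comes out with a 24.3 kcal/mol barrier in electronic energy above the separated molecules at ωB97M-V/def2-TZVP//B3LYP-D3(BJ)/def2-SVP in the gas phase. Between reactants and product stands a reaction energy of -30.1 kcal/mol in electronic energy between the separate, relaxed molecules of the two sides at ωB97M-V/def2-TZVP//B3LYP-D3(BJ)/def2-SVP in the gas phase. Going from B3LYP-D3(BJ)/def2-SVP to ωB97M-V/def2-TZVP//B3LYP-D3(BJ)/def2-SVP, in electronic energy in the gas phase, raises the barrier, counted from the separated molecules, by 6.9 kcal/mol.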